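Look with me at the groups on and next to the reacting atoms, which you can read straight from the drawing: `c1ccc(-[c:1]2o[cH:5][cH:3][cH:9]2)cc1.N#C[C:7]#[C:4]C#N>>N#C[C:7]1=[C:4](C#N)[C@H:5]2O[C@:1]1(c1ccccc1)[CH:9]=[CH:3]2`. The step drawn here, read from left to right, is a Diels-Alder reaction with an alkyne as the dienophile.

What do you have on the left? Two molecules. One is a furan ring with a phenyl group on C1. Walk round it and you pass from C1 through the ring oxygen to C5, then C3, then C9, and back to C1. C5, C3 and C9 each carry a hydrogen. And the other molecule? It is an alkyne, with C7 and C4 joined by the triple bond and a cyano group on each of those two carbons.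

What do you find on the right? A single bicyclic molecule. Which bonds are new? C1-C7 forms, and C5-C4 forms. Which bonds are gone? No bond is gone outright, but the drawing redistributes the multiple bonds. C1-C9 drops to a single bond, and C3-C5 drops to a single bond. C9-C3 rises to a double bond, and C7-C4 drops to a double bond.

What ring do you get? C1, C7, C4, C5, C3 and C9 make a six-membered ring, and the oxygen bridges C1 and C5 across it. C1 and C5 are drawn as stereocentres in the product.

The energies are electronic, in the gas phase; the geometries come from B3LYP-D3(BJ)/def2-SVP and stay the same at both levels; each reaction energy is taken between the separate, relaxed molecules of the two sides. This step's reaction energy is -1.9 kcal/mol at B3LYP/def2-SVP and -11.7 kcal/mol at B3LYP-D3(BJ)/def2-SVP: a shift of -9.8 kcal/mol. Within the class, over 121 counted steps, the same change of level shifts the reaction energy by -8.6 kcal/mol in the median, by -10.8 kcal/mol to -6.9 kcal/mol in eight of ten; this step is among those counted and lies inside that span. Given a further step of the class, the class's rule gives its reaction energy at B3LYP-D3(BJ)/def2-SVP as the one at B3LYP/def2-SVP less 8.6 kcal/mol; the margin is 2.2 kcal/mol (how far the span above reaches from its median); the margin tells how well the one level can stand in for the other in this class, not how accurate either is. On this step: -1.9 kcal/mol less 8.6 kcal/mol gives -10.5 kcal/mol; the calculation at B3LYP-D3(BJ)/def2-SVP has -11.7 kcal/mol, 1.2 kcal/mol away, inside the margin. B3LYP-D3(BJ)/def2-SVP puts this step's reaction energy too high: on the same geometries ωB97M-V/def2-TZVP gives -20.1 kcal/mol.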